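In `Fc1ccc([C@@H:3]2[CH2:2][CH:8]=[N:1]2)cc1>>Fc1ccc(/[CH:3]=[N:1]/[CH:8]=[CH2:2])cc1` C2-C3 has to be broken, C2-C8 and N1-C3 have to become double bonds, and C8-N1 has to become a single bond. The step drawn here, read from left to right, is a four-electron ring opening of a 1-azetine.

The reactant, `Fc1ccc([C@@H:3]2[CH2:2][CH:8]=[N:1]2)cc1`, holds a four-membered ring of three carbon atoms and one nitrogen atom, with a para-fluorophenyl group as its one substituent. Going round from the nitrogen, N1 carries a double bond to C8; C8 bears one hydrogen and is joined to C2; C2 is a methylene group joined to C3; and C3 bears one hydrogen and the aryl group and is bonded back to N1. C3 is the one stereocentre of the reactant, and the structure is drawn as a single configuration there.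

The product, `[CH2:2]=[CH:8]/[N:1]=[CH:3]/c1ccc(F)cc1`, is an open chain with the reacting atoms in the order C3, N1, C8, C2. The aryl group stands at the C3 end and a terminal methylene group, C2, at the other. Its two double bonds are N1-C3 and C2-C8, joined through the single bond C8-N1, and the N1-C3 double bond is drawn trans, with the aryl group and C8 on opposite sides. C3 is a stereocentre in the reactant only. C2 and C3, neighbours in the reactant, stand at opposite ends of the chain in the product.

Every atom of the reactant is found in the product, and each hydrogen stays on its carbon. Neither side carries a formal charge. Among the reacting atoms the reactant has one double bond and the product has two. The benzene ring and its fluorine are the same on both sides, and the fluorine stands para to C3. Of the four reacting atoms, C3 alone carries a group other than hydrogen, the para-fluorophenyl group; C2 carries two hydrogens, C8 carries one, and N1 carries none.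

At B3LYP-D3(BJ)/def2-SVP in the gas phase: electronic energies, counted from the minimum at the reactant end of the path; a bond's progress is the share made of its change in Wiberg bond order between the path's two ends. The barrier comes to 25.5 kcal/mol, the reaction energy to -13.8 kcal/mol. At the saddle point C2-C3 measures 2.09 Å (bond order 0.57). The breaking bond has come 44% of its way at the saddle point; the 38 steps of its class computed alike show a median of 46%, eight of ten between 43% and 49%: this step lies at the lower edge of that span. Up to a reaction energy of -6.3 kcal/mol, their median, these steps make up the more downhill half, with saddle points at a median of 45%; the other half at 47%: in this class the bonds have come less far at the saddle points of the more downhill steps; this step is of the more downhill half. From class to class: of the 67 classes computed alike, the third whose median reaction energies are the most downhill (-108.7 kcal/mol to -36.2 kcal/mol) has its classes' saddle points at a median of 25%, the middle third 38%, the third at the uphill end (-15.5 kcal/mol to +29.5 kcal/mol) 49%; this step's class, at -6.3 kcal/mol, is of the last third; for related steps textbooks know this direction, the more downhill the earlier the saddle point, as the Hammond postulate.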